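`Clc1ccc(/[CH:2]=[S+:8]/[O-:4])cc1.c1coc([C:1]#[CH:7])n1>>Clc1ccc([C@H:2]2[S:8][O:4][C:1](c3ncco3)=[CH:7]2)cc1`

`Clc1ccc(/[CH:2]=[S+:8]/[O-:4])cc1.FC(F)(F)[C:1]#[CH:7]>>FC(F)(F)[C:1]1=[CH:7][C@H:2](c2ccc(Cl)cc2)[S:8][O:4]1`

One class holds both reactions shown: taken from left to right as drawn, either one is a 1,3-dipolar cycloaddition of a sulfine (a thiocarbonyl oxide) to an alkyne.

One group is swapped between these two drawings: the oxazol-2-yl member carries an oxazole ring on the alkyne where the trifluoromethyl member carries a trifluoromethyl group. On the left-hand side of each reaction stand two molecules. The sulfine is the same in both: C2 carries one hydrogen and a phenyl ring with a chlorine para to C2, C2 is double-bonded to S8, and S8 carries O4, with a positive charge drawn on S8 and a negative one on O4. The partner is a terminal alkyne with a triple bond between C1 and C7, and C7 carries a hydrogen. On the right-hand side of each reaction stands one molecule, a five-membered ring running C2, S8, O4, C1, C7 and back to C2. The right-hand side has two bonds that the left-hand side lacks: C2-C7 and O4-C1 form. C2-S8 drops to a single bond, C7-C1 drops to a double bond, and the two formal charges are gone. The changed group sits on C1 on both sides, directly on an atom whose bonds change. The oxazole ring is attached through the carbon between its oxygen and nitrogen, the trifluoromethyl group through its carbon.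

Only the medium changes; the reaction energies stay electronic and at B3LYP-D3(BJ)/def2-SVP; one definition serves both members: right-hand side less left-hand side, taken between the separate, relaxed molecules of the two sides; lower means more negative or less positive, and a lower member is named only where the two differ by more than 1.0 kcal/mol; reactants and products keep their gas-phase structures, and the solvent model is applied to these in a single-point calculation.

In the gas phase, -63.4 kcal/mol is computed as the reaction energy of the oxazol-2-yl member, -65.6 kcal/mol as that of the trifluoromethyl member: the trifluoromethyl member is lower in reaction energy by 2.2 kcal/mol.

In a conductor-like polarizable continuum model of acetonitrile the oxazol-2-yl member shows a reaction energy of -58.7 kcal/mol, the trifluoromethyl member one of -61.6 kcal/mol; the difference comes to 2.9 kcal/mol, and the lower value belongs to the trifluoromethyl member.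

The difference, the trifluoromethyl member's reaction energy less the oxazol-2-yl member's, is itself a reaction energy: that of a formal exchange, the trifluoromethyl member's reaction run forwards and the oxazol-2-yl member's run backwards.

The step from the gas phase to the conductor-like model of acetonitrile changes the reaction energy of the oxazol-2-yl member by +4.7 kcal/mol and that of the trifluoromethyl member by +4.0 kcal/mol; the difference between the two changes by 0.7 kcal/mol, from -2.2 kcal/mol to -2.9 kcal/mol.

From 461 reactions of this class 566 pairs were formed and counted: a pair's difference changes by a median of 0.5 kcal/mol, against 4.7 kcal/mol for a reaction energy alone, both as sizes; in eight pairs out of ten the change is 1.0 kcal/mol or less; a lower member can be named in the gas phase in 435 pairs: in the conductor-like model of acetonitrile the same member is lower in 411, the other in 1, and the call is too close in 23; that count includes this pair.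

For a pair of the class that was not counted, take the difference in the conductor-like model of acetonitrile to be its value in the gas phase: within 1.0 kcal/mol of that value eight times out of ten; in 411 of the 435 ranked pairs the lower member stays the same; one reaction energy alone shifts by 4.7 kcal/mol in the median, at least double the 0.5 kcal/mol of a difference; the counts compare one setting with the other and give no verdict on the continuum model.

In this pair the difference changes by 0.7 kcal/mol, within the rule's 1.0 kcal/mol; the ranking is the same both times: the trifluoromethyl member lies lower in the gas phase and in the conductor-like model of acetonitrile.

How often such an estimate holds was counted on some computed cases of the class; for further cases it may hold less often.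

The def2-SVP basis is too small for the bonds of oxidised sulfur. The gas-phase reaction energies are better taken from ωB97M-V/def2-TZVP, which on the same geometries gives -54.5 kcal/mol for the oxazol-2-yl member and -56.2 kcal/mol for the trifluoromethyl member.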